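What does the step `CC[C:9]#[N+:5][N-:1]/[C:8](C)=[N:7]/C1CC1>>CC[c:9]1[n:5][n:1][c:8](C)[n:7]1C1CC1` look like at its saddle point, and how high does that point lie?

As drawn, from left to right, this step is a ring closure of an N-imidoyl nitrile imine to a 4H-1,2,4-triazole.

The answer begins with the drawn structures. One bond forms, C9-N7, and it joins the carbon bearing the ethyl group to the nitrogen bearing the cyclopropyl group. The atoms C9, N5, N1, C8 and N7 then make up a five-membered ring, with a methyl group on C8. In the open chain, N5 has the formal positive charge and N1 the formal negative charge, and the product has neither. The drawing of the reactant also shows C9-N5 as a triple bond, C8-N7 as a double bond and N1-C8 as a single bond, and all three end up inside the ring.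

Two questions follow: what happens to the charge at each end of the new bond, and how long is that bond at the saddle point? For the charges and bond orders, the bond orders are of Wiberg's kind, in the IAO basis and the charges are IAO charges, at B3LYP-D3(BJ)/def2-SVP. C9 carries 0.05 e on C9 at the reactant end of the path and 0.11 e on C9 at the transition state. N7 carries -0.37 e on N7 at the reactant end of the path and -0.35 e on N7 at the transition state.

The saddle point, with a single imaginary frequency of 199i cm-1, has C9-N7 at 2.47 Å at the transition state, set against C9-N7 at 1.38 Å at the product end of the path. Its bond order is given by C9-N7 with a bond order of 0.18 at the transition state, and C9-N7 stands at 11% of its change in bond order. What of the three ring bonds? The same structure has N1-C8 with a bond order of 1.15, C9-N5 with a bond order of 2.23 and C8-N7 with a bond order of 1.69. Where does this point lie on the path? The transition state is early, and the path runs in one stage.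

Now the height. For the energies, unless the sentence names something else, read every energy as electronic energy with zero-point energy at ωB97M-V/def2-TZVP on geometries from B3LYP-D3(BJ)/def2-SVP in the gas phase and every barrier as measured from the minimum at the reactant end of the path. The calculation gives a barrier of 2.9 kcal/mol in electronic energy with zero-point energy above the minimum at the reactant end of the path at ωB97M-V/def2-TZVP//B3LYP-D3(BJ)/def2-SVP in the gas phase.

Does a continuum medium move this barrier? The barrier, counted from the reactant at its lowest located minimum, moves by 0.3 kcal/mol on the way from the gas phase into the SMD (solvation model based on density) continuum model of acetonitrile, at B3LYP-D3(BJ)/def2-SVP, in electronic energy: the two values count as about the same.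

Where does the step end? For the closed ring, the calculation arrives at a reaction energy that comes to -60.0 kcal/mol in electronic energy with zero-point energy between the minima at the two ends of the path at ωB97M-V/def2-TZVP//B3LYP-D3(BJ)/def2-SVP in the gas phase.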